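Exam question: follow the step `C[C:9](C(F)F)=[CH2:7].C[C:3](=[O:10])[O:4][OH:6]>>C[C@@:9]1(C(F)F)[CH2:7][O:6]1.C[C:3]([OH:10])=[O:4]` along its path, from the reactant end to the product end.

Answer: three bonds have to form, C7-O6, C9-O6 and H6-O10, and two have to break, O6-H6 and O6-O4. The alkene `[CH2:7]=[C:9](C)C(F)F` has its double bond between C7 and C9; C9 also carries a methyl group and a difluoromethyl group, and C7 is a methylene end. In the peracid `C[C:3](=[O:10])[O:4][OH:6]`, O6 is bonded to O4 and H6, and O4 is bonded to C3, which carries a methyl group and the double bond to O10. The step drawn here, read from left to right, is an epoxidation of an alkene by a peracid (the Prilezhaev reaction). The product `C[C@@:9]1(C(F)F)[CH2:7][O:6]1` holds a three-membered ring. That ring consists of O6, C7 and C9. In `C[C:3](=[O:4])[OH:10]`, the former H6 is bonded to O10, and C3 keeps O4 and O10. Along with these changes, C7-C9 drops to a single bond, O4-C3 rises to a double bond and C3-O10 drops to a single bond. O6 stands in C7-O6, C9-O6, O6-H6 and O6-O4, and H6 stands in O6-H6 and H6-O10. Two things are open: where the transition state lies, and whether these bonds change together or one after the other. For all that comes next, energies are given in electronic energy at B3LYP-D3(BJ)/def2-SVP in the gas phase and a barrier is counted from the complex of the two partners, unless something else is named, and by bond order is meant the Wiberg bond order in the IAO basis.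

Where does the transition state lie? The transition state is reached at 44% of the stretch of the path in which the bonds change. With C7, C9, O4 and H6 around O6 as the atoms to look at, the point at 44% of the stretch of the path in which the bonds change has an electronic energy at B3LYP-D3(BJ)/def2-SVP in the gas phase of 22.7 kcal/mol above the complex of the two partners, with 2.03 Å for C7-O6 (bond order 0.35), 2.05 Å for C9-O6 (0.30), 1.55 Å for H6-O10 (0.19), 1.03 Å for O6-H6 (0.67), 1.85 Å for O6-O4 (0.51). How high is the barrier for moving O6 onto C7 and C9? The calculation finds a barrier of 22.7 kcal/mol at B3LYP-D3(BJ)/def2-SVP in the gas phase, in electronic energy, above the complex of the two partners. Beside it stands a barrier of 31.1 kcal/mol at ωB97M-V/def2-TZVP//B3LYP-D3(BJ)/def2-SVP in the gas phase, in electronic energy, above the complex of the two partners. How far have C7-O6, C9-O6, H6-O10, O6-H6 and O6-O4 come in their change at the transition state? At the transition state the several forming and breaking bonds stand, on average, at 30% of their change in bond order; under 40% counts as early and over 60% as late, so it is early; the per cent of the stretch measures something else, the place on the way. How do C7-O6, C9-O6 and O6-H6 stand against each other at the transition state? C7-O6 and C9-O6 are about equally far along at the transition state, and C7-O6 is further along than O6-H6 at the transition state. For O6-O4, at the transition state, O6-H6 is less advanced than O6-O4.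

Do C7-O6, C9-O6, H6-O10, O6-H6 and O6-O4 change together or one after the other along the path? Along the path C7-O6 and C9-O6 change together, and along the path H6-O10 and O6-H6 change together. Along the path O6-O4 changes before O6-H6, and along the path H6-O10 lags behind O6-O4. For the two bonds that break, O6-O4 has made half of its change by 45% of the stretch of the path in which the bonds change, and O6-H6 has made half of its change by 74% of that stretch. The path runs in one stage.

For H6, now between O6 and O10, the point at 96% of the stretch of the path in which the bonds change has an electronic energy at B3LYP-D3(BJ)/def2-SVP in the gas phase of 23.5 kcal/mol below the complex of the two partners, with 1.57 Å for C7-O6 (bond order 0.88), 1.62 Å for C9-O6 (0.81), 1.00 Å for H6-O10 (0.70), 1.59 Å for O6-H6 (0.16), 2.27 Å for O6-O4 (0.03). The path goes on beyond the point at 96% of that stretch: the energy there is still 28.1 kcal/mol above the minimum at the product end of the path. The calculation gives a -51.6 kcal/mol reaction energy at B3LYP-D3(BJ)/def2-SVP in the gas phase, in electronic energy, between the minima at the two ends of the path.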